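The first reaction: `N[O:11][CH3:9].C/[CH:12]=[CH:4]\N>>C[CH:12]([CH:4](N)[O:11]N)[CH3:9]`. C9 is the methyl carbon of `N[O:11][CH3:9]`, and O11 is the oxygen that links this methyl group to an amino group. C12 and C4 are the two carbons of the double bond in `C/[CH:12]=[CH:4]\N`. C12 bears a methyl group and a hydrogen, and C4 bears an amino group and a hydrogen.

The second reaction: `C[CH2:8][CH3:2].[H]/N=c1\[n:10][cH:7]1>>[H]/N=C1\[N:10]([CH:8](C)[CH3:2])[CH2:7]1`. The left-hand reactant, `C[CH2:8][CH3:2]`, is propane: C8 is its central carbon and C2 one of its two end carbons. H8 is a hydrogen on C8, and H2 is a hydrogen on C2. The other reactant, `[H]/N=c1\[n:10][cH:7]1`, is a ring of three atoms: N10, C7 and a carbon that bears an imino group outside the ring. C7 bears a hydrogen, N10 bears none. Nothing in either drawing bears a formal charge.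

Now what happens in the first reaction, bond by bond. C9-O11 breaks, so the methyl group comes off the oxygen. C9-C12 forms, which puts that methyl group on the carbon that already bears one. O11-C4 forms, which puts the oxygen on the carbon that already bears the amino group. C4-C12 drops to a single bond. That makes two bonds that form and one that breaks, and the carbon-oxygen bond has in effect been added across the double bond. The reacting atoms C9, O11, C4 and C12 form a ring of four atoms at the transition state. The product has two things that were absent at the start: a branch at C12, which now bears two methyl groups, and a carbon, C4, with nitrogen and oxygen on it. The nitrogen-oxygen bond runs through unchanged, and each amino group is where it was. O11 now joins C4 to an amino group.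

Now the second reaction, bond by bond. C8-H8 breaks and C2-H8 forms: H8 moves from the central carbon of propane to its end carbon. C2-H2 breaks and C7-H2 forms: H2 moves on from that end carbon to the ring carbon. C8-N10 forms, which joins the central carbon to the ring nitrogen. C7-N10 drops to a single bond. That makes three bonds that form and two that break. C2 loses one hydrogen and gains one, so it begins and ends as a methyl carbon. C8, H8, C2, H2, C7 and N10 are the reacting atoms, and they form a ring of six atoms at the transition state. The product has an isopropyl group on N10 and two hydrogens on C7. The ring of three atoms is still there, and so is the imino group on its carbon.

Each drawing has a multiple bond among its reacting atoms that ends single. Each also ends with a carbon bonded to a heteroatom by a bond absent at the start. The first reaction moves a whole methyl group and works on an open chain; the second reaction moves hydrogens along a carbon chain and ends at a ring carbon. Oxygen appears only in the first reaction, and a ring appears in the drawings of the second reaction alone.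

Put the two drawings next to each other: in the second reaction a hydrogen is among the atoms whose bonds form or break, in the first reaction none is; both start from two molecules and end as one; the two are paired because their electronic barriers lie within 5.0 kcal/mol, their heavy atoms within three, they share no molecule and are not of one class.

In the first reaction the hydrogens sit on the methyl carbons, the amino nitrogens and the two carbons of the double bond. In the second reaction they sit on all three carbons of propane, on C7 and on the imino nitrogen.

All barriers here stand at ωB97M-V/def2-TZVP on geometries from B3LYP-D3(BJ)/def2-SVP in the gas phase; each barrier is counted from the separated molecules. A frequency calculation at B3LYP-D3(BJ)/def2-SVP gives the zero-point and thermal terms; the temperature is 298.15 K. The first reaction's barrier in kcal/mol: electronic energy 74.7; with zero-point energy 74.0; enthalpy 73.5; free energy (harmonic, 1 atm) 85.9; free energy (low modes after Grimme, 1 M) 84.3. For the second reaction, in kcal/mol: 72.6 in electronic energy, 70.6 with zero-point energy, 70.0 as an enthalpy, 81.9 as a free energy (harmonic, 1 atm), 80.3 as a free energy (low modes after Grimme, 1 M). At 298.15 K a move of the standard state from 1 atm to 1 M takes 1.9 kcal/mol (RT ln 24.46) off both free-energy barriers: two molecules become one saddle point in each reaction. The low modes' treatment after Grimme moves the first reaction's barrier by +0.3 and the second's by +0.3 kcal/mol in the last step, apart from the standard state.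

In electronic energy the first reaction's barrier is the higher by 2.1 kcal/mol, in free energy (low modes after Grimme, 1 M) by 4.0 kcal/mol: the gap has grown by 1.9 kcal/mol. Zero-point energy changes the first reaction's barrier less the second's by +1.3, the step to enthalpy by +0.1, the step to free energy by +0.5 and the last step by 0.0 kcal/mol; a plus raises the first reaction's barrier against the second's. Of the four steps zero-point energy moves the gap most; among pairs of this kind (a hydrogen at the changing bonds in one reaction alone; both from two molecules to one) chosen as this one is, computed alike, in which one step leads at all, it is that step in 57 of every 100. Adding zero-point energy moves the second reaction's barrier by -2.0 and the first reaction's by -0.7 kcal/mol: the second reaction's step is the lower.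

C8-H8 sits at the central carbon of propane, the carbon that carries N10 in the product. Before anything changes the first reaction has twelve bonds to hydrogen as drawn, the second ten. Above 2,500 cm-1 the first reaction has twelve modes in the two separate molecules and twelve at the saddle point, the second ten and eight; in both the first count equals the number of bonds to hydrogen atoms; in the second reaction two bonds to hydrogen break, C8-H8 and C2-H2, and two such modes are missing at the saddle point; in the first reaction none breaks and none is missing. The first reaction's zero-point step has +0.3 from the modes above 2,500 cm-1 and -1.0 kcal/mol from all other modes together, the second's -8.3 and +6.3 kcal/mol: the part of the modes above 2,500 cm-1 is the lower in the second reaction. As in 67 of 100 pairs of this kind, the reaction with a hydrogen among the atoms whose bonds form or break has the lower zero-point step; this share is counted over all pairs of the kind, and asks only which zero-point step is the lower. The modes above 2,500 cm-1 are the stretches of the bonds to hydrogen; in the second reaction the two bonds to hydrogen that break have no such stretch at the saddle point, and these stretches' zero-point energy comes off the barrier; all other modes together close again 7.3 kcal/mol of the gap of 8.6 kcal/mol that the modes above 2,500 cm-1 put between the two zero-point steps.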